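`C[Si](C)(C)O[C@H:7]1[CH2:2][CH2:3][C:9]1=O`

A trimethylsilyloxy group sits on C7, which also bears one hydrogen and is drawn with a defined configuration; C7 is bonded to the carbonyl carbon C9 on one side and to the methylene carbon C2 on the other. The reaction as drawn is `C[Si](C)(C)O[C@H:7]1[CH2:2][CH2:3][C:9]1=O>>C[Si](C)(C)O[CH:7]=[CH2:2].O=[C:9]=[CH2:3]`. As drawn, from left to right, this step is a [2+2] cycloreversion of a cyclobutanone to a ketene and an alkene. The left side is one molecule, `C[Si](C)(C)O[C@H:7]1[CH2:2][CH2:3][C:9]1=O`, whose ring holds four carbons in the sequence C7, C2, C3, C9, with C3 a second methylene carbon. The right side has two molecules, the silyl vinyl ether `[CH2:2]=[CH:7]O[Si](C)(C)C` and ketene, `[CH2:3]=[C:9]=O`. The bonds C3-C2 and C7-C9 are gone on the right, and no pair of atoms unbonded on the left is bonded on the right. C2-C7 rises to a double bond in the vinyl ether, where C2 is the methylene end and C7 bears the trimethylsilyloxy group. C3-C9 rises to a double bond in ketene, where C9 is also double-bonded to oxygen and C3 is the methylene end. C7 is a stereocentre on the left and none on the right. Electronic energies in the gas phase are used throughout; by reaction energy is meant the difference between the separate, relaxed molecules of the two sides; one set of geometries, optimised at B3LYP-D3(BJ)/def2-SVP, serves both levels. At M06-2X/def2-TZVP this step's reaction energy is 21.6 kcal/mol; at ωB97M-V/def2-TZVP it is 23.9 kcal/mol: the reaction energy shifts by +2.3 kcal/mol. Within the class, over 53 counted steps, shifts run from +2.0 kcal/mol to +2.7 kcal/mol in eight cases of ten, with a median of +2.3 kcal/mol; this step, one of those counted, lies inside that span. For a further step in this class, add 2.3 kcal/mol to the value at M06-2X/def2-TZVP, and the result estimates that step's reaction energy at ωB97M-V/def2-TZVP, with a margin of 0.4 kcal/mol (how far that span reaches from its median); that margin is on the change of level alone. On this step 21.6 kcal/mol plus 2.3 kcal/mol gives 23.9 kcal/mol, which is the value computed at ωB97M-V/def2-TZVP to the tenth.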